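Two bonds to track in `C[S@@H+:1][SiH2-:9]>>C[S:1][SiH3:9]`: Si9-H1 forms and S1-H1 breaks. The step drawn here, read from left to right, is a shift of a hydrogen from sulfur to silicon in the Lewis adduct of a silylene with a single thiol molecule, the second half of the insertion into the S-H bond, computed in the gas phase.

Reading the left side: S1 carries the methyl group, H1 and Si9, and it bears the formal plus charge. Si9 bears the formal minus charge and two hydrogens of its own. On the right, the former H1 sits on Si9, S1 stays bonded to Si9, and both formal charges are gone. Questions for myself: how high is the saddle point for moving H1 across? Which number do I quote as the barrier? How far does that number depend on the kind of energy, and how far on the method?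

For everything below, the level is ωB97M-V/def2-TZVP//B3LYP-D3(BJ)/def2-SVP in the gas phase, the energies are given in electronic energy and a barrier is counted from the reactant at its lowest located minimum, unless something else is named. The starting value from the calculation is a 19.3 kcal/mol barrier in electronic energy above the reactant at its lowest located minimum at ωB97M-V/def2-TZVP//B3LYP-D3(BJ)/def2-SVP in the gas phase.

Now the kinds of energy, one at a time. With the zero-point term included, the step has a 17.1 kcal/mol barrier in electronic energy with zero-point energy above the reactant at its lowest located minimum at ωB97M-V/def2-TZVP//B3LYP-D3(BJ)/def2-SVP in the gas phase. Enthalpy gives a 17.0 kcal/mol barrier in enthalpy above the reactant at its lowest located minimum at ωB97M-V/def2-TZVP//B3LYP-D3(BJ)/def2-SVP in the gas phase. Next comes a 17.3 kcal/mol barrier in free energy (harmonic, 1 atm) above the reactant at its lowest located minimum at ωB97M-V/def2-TZVP//B3LYP-D3(BJ)/def2-SVP in the gas phase.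

The treatment of low modes after Grimme gives each vibration an entropy between that of a harmonic oscillator and that of a free rotor, closer to the rotor the softer the vibration, while zero-point energy and enthalpy stay harmonic. With that treatment, the step has a 17.3 kcal/mol barrier in free energy (low modes after Grimme, 1 atm) above the reactant at its lowest located minimum at ωB97M-V/def2-TZVP//B3LYP-D3(BJ)/def2-SVP in the gas phase.

The standard state is the remaining choice on the free-energy side. The harmonic treatment gives a 17.3 kcal/mol barrier in free energy (harmonic, 1 M) above the reactant at its lowest located minimum at ωB97M-V/def2-TZVP//B3LYP-D3(BJ)/def2-SVP in the gas phase. The low-mode treatment gives a 17.3 kcal/mol barrier in free energy (low modes after Grimme, 1 M) above the reactant at its lowest located minimum at ωB97M-V/def2-TZVP//B3LYP-D3(BJ)/def2-SVP in the gas phase.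

Back to bare electronic energy, and on to the method. Level after level on the same structures (the saddle point and the minima on both sides, from B3LYP-D3(BJ)/def2-SVP), the barrier in electronic energy above the reactant at its lowest located minimum in the gas phase reads 15.1 kcal/mol at B3LYP-D3(BJ)/def2-SVP, 16.3 kcal/mol at B3LYP-D3(BJ)/def2-TZVP, 14.6 kcal/mol at PBE0-D3(BJ)/def2-SVP, 17.9 kcal/mol at ωB97X-D/def2-TZVP and 19.3 kcal/mol at ωB97M-V/def2-TZVP.

Each of the other levels can also be held against the one that produced the geometries. Set against B3LYP-D3(BJ)/def2-SVP, B3LYP-D3(BJ)/def2-TZVP//B3LYP-D3(BJ)/def2-SVP raises the barrier, counted from the reactant at its lowest located minimum, by 1.2 kcal/mol; both barriers are in electronic energy in the gas phase. Then the hybrid with the small basis: set against B3LYP-D3(BJ)/def2-SVP, PBE0-D3(BJ)/def2-SVP//B3LYP-D3(BJ)/def2-SVP moves the barrier, counted from the reactant at its lowest located minimum, by 0.5 kcal/mol: the two values count as about the same; both barriers are in electronic energy in the gas phase. Finally, set against B3LYP-D3(BJ)/def2-SVP, ωB97X-D/def2-TZVP//B3LYP-D3(BJ)/def2-SVP raises the barrier, counted from the reactant at its lowest located minimum, by 2.8 kcal/mol; both barriers are in electronic energy in the gas phase.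

Where does the step lead? The step ends in a -44.2 kcal/mol reaction energy in electronic energy between the minima at the two ends of the path at B3LYP-D3(BJ)/def2-SVP in the gas phase. The calculation also has a -45.5 kcal/mol reaction energy in electronic energy between the minima at the two ends of the path at ωB97M-V/def2-TZVP//B3LYP-D3(BJ)/def2-SVP in the gas phase.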